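Look at the reactant `[CH2:1]=[CH:8][C@@H:2](Cc1ccccc1)[O:6][C:7]#[N:9]` with me and read off what sits where. C2 carries a benzyl group, the vinyl group C8-C1 and the oxygen O6 of a cyanate group. O6 is bonded to C7, and C7 is triply bonded to N9. In the product `[O:6]=[C:7]=[N:9][CH2:1]/[CH:8]=[CH:2]\Cc1ccccc1` the nitrogen N9 sits on C1. Which bonds have to change? N9-C1 forms and O6-C2 breaks. C2-C8 and O6-C7 rise to double bonds, C7-N9 drops to a double bond, and C8-C1 drops to a single bond. At the saddle point the reacting atoms form a ring of six atoms.

How high should the climb be? The forecaster reasoned that the electrons would shift around this ring in one act, with no charged intermediate needed. It reasoned that the polarised cyanate should assist the reorganisation, so the barrier should lie below that of an all-carbon analogue. The forecaster thought the benzyl group might push the saddle point up slightly. For the reaction energy, the forecaster argued that a weak bond to oxygen and the triple bond would be traded for a strong bond to nitrogen and a very stable isocyanate group. It reasoned that the alkene would also become more substituted, so it expected a clearly negative reaction energy.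

Now you need a convention: unless something else is named, an energy here is an electronic energy at ωB97M-V/def2-TZVP on geometries from B3LYP-D3(BJ)/def2-SVP in the gas phase, and a barrier is counted from the reactant at its lowest located minimum. The saddle point then gives a barrier of 20.1 kcal/mol in electronic energy above the reactant at its lowest located minimum at ωB97M-V/def2-TZVP//B3LYP-D3(BJ)/def2-SVP in the gas phase. On the height of that climb, the blind forecast of 24.0 kcal/mol for the barrier in electronic energy above the reactant at its lowest located minimum at ωB97M-V/def2-TZVP//B3LYP-D3(BJ)/def2-SVP in the gas phase lies 3.9 kcal/mol over the calculated value. The blind forecast of -21.0 kcal/mol for the reaction energy in electronic energy between the separate, relaxed molecules of the two sides at ωB97M-V/def2-TZVP//B3LYP-D3(BJ)/def2-SVP in the gas phase lies 2.5 kcal/mol over the calculated value.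

What happens as you change the kind of energy? Step by step: going from electronic energy to electronic energy with zero-point energy at B3LYP-D3(BJ)/def2-SVP in the gas phase moves the barrier, counted from the reactant at its lowest located minimum, by 1.0 kcal/mol, which counts as about the same. Next, going from electronic energy to enthalpy at B3LYP-D3(BJ)/def2-SVP in the gas phase lowers the barrier, counted from the reactant at its lowest located minimum, by 1.3 kcal/mol. With the thermal terms included you obtain a barrier of 19.2 kcal/mol in free energy (harmonic, 1 atm) above the reactant at its lowest located minimum at ωB97M-V/def2-TZVP//B3LYP-D3(BJ)/def2-SVP in the gas phase. What is the treatment of low modes after Grimme? Each vibration's entropy is placed between that of a harmonic oscillator and that of a free rotor, closer to the rotor the softer the vibration is, while zero-point energy and enthalpy stay harmonic. That treatment yields a barrier of 19.3 kcal/mol in free energy (low modes after Grimme, 1 atm) above the reactant at its lowest located minimum at ωB97M-V/def2-TZVP//B3LYP-D3(BJ)/def2-SVP in the gas phase. With the other standard state you read a barrier of 19.3 kcal/mol in free energy (low modes after Grimme, 1 M) above the reactant at its lowest located minimum at ωB97M-V/def2-TZVP//B3LYP-D3(BJ)/def2-SVP in the gas phase.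

And the level of theory? Here, with the saddle point and the minima on both sides kept as optimised at B3LYP-D3(BJ)/def2-SVP, the barrier in electronic energy above the reactant at its lowest located minimum in the gas phase comes to 15.2 kcal/mol at B3LYP-D3(BJ)/def2-SVP, 12.8 kcal/mol at B3LYP-D3(BJ)/def2-TZVP, 21.7 kcal/mol at ωB97X-D/def2-SVP and 20.1 kcal/mol at ωB97M-V/def2-TZVP. For the basis set, set against B3LYP-D3(BJ)/def2-SVP, B3LYP-D3(BJ)/def2-TZVP//B3LYP-D3(BJ)/def2-SVP lowers the barrier, counted from the reactant at its lowest located minimum, by 2.4 kcal/mol, both in electronic energy in the gas phase. For the functional, set against B3LYP-D3(BJ)/def2-SVP, ωB97X-D/def2-SVP//B3LYP-D3(BJ)/def2-SVP raises the barrier, counted from the reactant at its lowest located minimum, by 6.6 kcal/mol, both in electronic energy in the gas phase.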